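`c1cc([N+:4]#[C-:8])co1.CO[c:6]1[n:10][n:3][c:5](OC)[n:9][n:7]1`

Two bonds have to be made, C8-C6 and C8-C5, and no bond is drawn as broken in `c1cc([N+:4]#[C-:8])co1.CO[c:6]1[n:10][n:3][c:5](OC)[n:9][n:7]1>>CO[C@@:6]12[C:8](=[N:4]c3ccoc3)[C@@:5](OC)([N:3]=[N:10]1)[N:9]=[N:7]2`. The step drawn here, read from left to right, is a [4+1] cycloaddition of an isocyanide to a 1,2,4,5-tetrazine. What can be read off the drawing? C8 is the terminal carbon of the isocyanide, and N4 links it to the five-membered oxygen ring. C6 and C5 stand opposite each other in the six-membered tetrazine ring, and each bears a methoxy group. In the product, C8 bridges C6 and C5. The ring bonds C6-N7, C6-N10, N9-C5 and C5-N3 drop to single bonds, while N7-N9 and N3-N10 rise to double bonds. C8-N4 is drawn as a double bond on the product side.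

That is bookkeeping, and it puts no price on anything. What has to be known next? How high is the saddle point, and what energy separates the two sides? A sceptic adds a further question: how much of any such number belongs to the level that produced it?

The saddle point and the minima on both sides were optimised at B3LYP-D3(BJ)/def2-SVP, and every other level here is a single point on those structures. The level is B3LYP-D3(BJ)/def2-SVP in the gas phase, the energies are given in electronic energy and a barrier is counted from the separated molecules, unless something else is named. The calculation finds a 17.6 kcal/mol barrier in electronic energy above the separated molecules at B3LYP-D3(BJ)/def2-SVP in the gas phase. Between the two sides lies a reaction energy that comes to 1.2 kcal/mol in electronic energy between the separate, relaxed molecules of the two sides at B3LYP-D3(BJ)/def2-SVP in the gas phase.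

Now the test of those numbers. The first single point brings a 22.6 kcal/mol barrier in electronic energy above the separated molecules at B3LYP/6-31G(d)//B3LYP-D3(BJ)/def2-SVP in the gas phase. Its counterpart for the two sides is a reaction energy that comes to 6.5 kcal/mol in electronic energy between the separate, relaxed molecules of the two sides at B3LYP/6-31G(d)//B3LYP-D3(BJ)/def2-SVP in the gas phase. Going from B3LYP-D3(BJ)/def2-SVP to B3LYP/6-31G(d)//B3LYP-D3(BJ)/def2-SVP, in electronic energy in the gas phase, raises the barrier, counted from the separated molecules, by 5.0 kcal/mol.

A second single point keeps that basis set and adds the dispersion correction. This one brings a 16.3 kcal/mol barrier in electronic energy above the separated molecules at B3LYP-D3(BJ)/6-31G(d)//B3LYP-D3(BJ)/def2-SVP in the gas phase. For the two sides there is a reaction energy that comes to -0.5 kcal/mol in electronic energy between the separate, relaxed molecules of the two sides at B3LYP-D3(BJ)/6-31G(d)//B3LYP-D3(BJ)/def2-SVP in the gas phase. Going from B3LYP-D3(BJ)/def2-SVP to B3LYP-D3(BJ)/6-31G(d)//B3LYP-D3(BJ)/def2-SVP, in electronic energy in the gas phase, lowers the barrier, counted from the separated molecules, by 1.3 kcal/mol.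

The third single point changes functional and basis set alike. What does it say of the saddle point? It brings a 20.5 kcal/mol barrier in electronic energy above the separated molecules at M06-2X/6-311+G(d,p)//B3LYP-D3(BJ)/def2-SVP in the gas phase. For the two sides it has a reaction energy that comes to 1.8 kcal/mol in electronic energy between the separate, relaxed molecules of the two sides at M06-2X/6-311+G(d,p)//B3LYP-D3(BJ)/def2-SVP in the gas phase. Going from B3LYP-D3(BJ)/def2-SVP to M06-2X/6-311+G(d,p)//B3LYP-D3(BJ)/def2-SVP, in electronic energy in the gas phase, raises the barrier, counted from the separated molecules, by 2.9 kcal/mol.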